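The bonds to make and break are read off this drawing: `[C-:9]#[O+:5].O=[C:7](CO)[NH:2]O>>O=[C:7](CO)[C:9](=[O:5])[NH:2]O`. A carbon-carbon bond forms, a carbon-nitrogen bond forms, a carbon-nitrogen bond breaks and a carbon-oxygen triple bond becomes a double bond: this step and the other members of its class, steps that start from two molecules, taken from a public data set and computed anew, share this pattern of bonds. Of a structure only the changing bonds, and which of them have an atom in common, decide on membership; 10 non-hydrogen atoms is the largest member's size. C7-C9 and N2-C9 are the two bonds to make, and N2-C7 is the one to break. C9-O5 starts as the triple bond of carbon monoxide and ends as a double bond. In carbon monoxide, C9 carries the formal negative charge and O5 the formal positive charge, and C9 has no other neighbour. The second molecule is a hydroxamic acid. Its carbonyl carbon, C7, bears a doubly bonded oxygen, a hydroxymethyl group and N2. N2 in turn bears one hydrogen and a hydroxy group, and C7 is its only carbon neighbour. At the saddle point, C7, N2 and C9 form a three-membered ring, with O5 outside it. In the product, `O=[C:7](CO)[C:9](=[O:5])[NH:2]O`, the new C7-C9 bond joins two carbonyl carbons: C7 is now a ketone carbon, and C9 bears O5 as its carbonyl oxygen and N2 as the nitrogen of a new amide-type link, with both formal charges gone. On geometries from B3LYP-D3(BJ)/def2-SVP throughout: electronic energies in the gas phase, with barriers from the separated molecules. 49.4 kcal/mol at B3LYP-D3(BJ)/def2-SVP, 57.1 kcal/mol at ωB97M-V/def2-TZVP: this step's barrier moves by +7.7 kcal/mol between the two. Over 68 steps of the class, computed alike, that change has a median of +8.7 kcal/mol; its middle eight tenths run from +6.4 kcal/mol to +11.5 kcal/mol: this step lies inside that span. Take the barrier at B3LYP-D3(BJ)/def2-SVP of a next step computed alike and add the median of its class; the barrier at ωB97M-V/def2-TZVP should lie within 2.8 kcal/mol of that: of the steps counted, eight of ten or more bear that out. If nothing is added, this step's barrier at B3LYP-D3(BJ)/def2-SVP is 7.7 kcal/mol off the one at ωB97M-V/def2-TZVP; with the median added the sum reads 58.1 kcal/mol and misses by 1.0 kcal/mol: within the allowance. This step is one of the 68 steps counted.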